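As drawn, the reactant `N[C@H:8]1[NH:3]N[C@H:9]1[O:7]O` is a four-membered ring made of two carbons and two nitrogens. C8 carries an amino group and is bonded to the ring nitrogen N3. Its neighbour C9 carries a hydroperoxy group through O7 and is bonded to the other ring nitrogen. In the product `N[C@H:8]([O:7]O)[CH:9]1N[NH:3]1` the two substituents on the carbon pair have changed places. N3 now sits on C9 and closes a three-membered ring with the second nitrogen, and the hydroperoxy group stands on C8 beside the amino group. Four bonds are involved. C9-N3 forms and C8-O7 forms; C9-O7 breaks and C8-N3 breaks. The reacting atoms C8, N3, C9 and O7 make up a ring of four atoms at the transition state.

What would one expect from these structures alone? The forecaster reasoned that the hydroperoxy oxygen could leave C9 while the lone pair of N3 pushed it out. It therefore expected C9-O7 to change before C9-N3, with a nitrogen bridge over the two carbons as the outcome of this opening event. The forecaster thought that the amino group would then let C8 carry positive charge, so that the exchange at C8 should come as a second stage after the saddle point. The forecaster judged that no relief from the ring change would drive the step, and it expected the cost to be that of splitting a carbon-oxygen bond with internal help only. The forecaster pictured a transition state midway between the two ends.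

Two conventions are needed to follow the path. On the energies, barriers are counted from the minimum at the reactant end of the path; unless something else is named they are given in electronic energy, in the gas phase, at B3LYP-D3(BJ)/def2-SVP. On the bonds, the bond orders are of Wiberg's kind, in the IAO basis.

The place to look at the start of the stretch is the bond between C8 and the ring nitrogen, alongside the carbon-oxygen bond at C9. The calculation gives this situation: 2% into the stretch of the path in which the bonds change, the electronic energy at B3LYP-D3(BJ)/def2-SVP in the gas phase stands at 20.1 kcal/mol above the minimum at the reactant end of the path; C9-N3 is 2.08 Å long (bond order 0.05), C8-O7 is 2.52 Å long (0.04), C9-O7 is 1.41 Å long (0.95), C8-N3 is 1.77 Å long (0.79).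

The next thing to look at is the four-atom ring close to the top of the profile, where N3 stands between the two carbons and O7 has yet to find its new partner. Where does the saddle point lie? According to the calculation, the transition state comes at 46% of the stretch of the path in which the bonds change. Just past it, 51% into the stretch of the path in which the bonds change, the electronic energy at B3LYP-D3(BJ)/def2-SVP in the gas phase stands at 64.7 kcal/mol above the minimum at the reactant end of the path; C9-N3 is 1.71 Å long (bond order 0.62), C8-O7 is 2.37 Å long (0.16), C9-O7 is 2.04 Å long (0.22), C8-N3 is 2.31 Å long (0.11).

How high is the top? The calculation gives a barrier of 65.9 kcal/mol in electronic energy above the minimum at the reactant end of the path at B3LYP-D3(BJ)/def2-SVP in the gas phase. A single-point evaluation on the same geometries gives a barrier of 70.5 kcal/mol in electronic energy above the minimum at the reactant end of the path at ωB97M-V/def2-TZVP//B3LYP-D3(BJ)/def2-SVP in the gas phase. On the height, the blind forecast of 35.0 kcal/mol for the barrier in electronic energy above the minimum at the reactant end of the path at B3LYP-D3(BJ)/def2-SVP in the gas phase came out 30.9 kcal/mol too low.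

Do the four bonds change as one set, or in sequence? For the two bonds at C8 the calculation is definite: along the path C8-O7 lags behind C8-N3. The same holds for the two bonds of the migrating oxygen, where along the path C9-O7 changes before C8-O7. For the pair at C9 that the forecaster had singled out, the blind forecast that C9-O7 would change before C9-N3 along the path has the numbers leaning in its favour: they put C9-O7 ahead, though not by enough on every measure for a firm call.

Two points remain, the position of the saddle point and the shape of the profile. On the position, the forecast that the transition state would be central holds: judged by how far the bond changes have come, the transition state is central. On the shape, the forecast that the path would run in two stages does not hold: the path runs in one stage.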